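The step as drawn is `C[C:4](=[O:9])[O:1][CH2:5][CH2:3]C1CCC1>>C[C:4]([OH:9])=[O:1].C1CC([CH:3]=[CH2:5])C1`. A methyl group sits on the carbonyl carbon C4, and a cyclobutyl group sits on C3, the carbon next to the methylene C5 that carries the ester oxygen O1. As drawn, from left to right, this step is an ester pyrolysis (syn elimination of an acid from a carboxylic or carbonic ester). On the left stands one molecule, the acetate ester `C[C:4](=[O:9])[O:1][CH2:5][CH2:3]C1CCC1`, with a two-carbon chain between O1 and the cyclobutyl group. On the right stand two molecules, acetic acid `C[C:4](=[O:1])[OH:9]` and vinylcyclobutane `[CH2:5]=[CH:3]C1CCC1`. C3 holds two hydrogens on the left, and H3 is one of them. C3-H3 breaks, and H3-O9 forms on the carbonyl oxygen of the ester. C5-O1 breaks as well, and this is the bond that joins the chain to the acetate part. C3-C5 rises to a double bond, which is the alkene of the product, with C5 as its methylene end and C3 as the end bearing the cyclobutyl group. O1-C4 rises to a double bond, making O1 the carbonyl oxygen of the acid. C4-O9 drops to a single bond, making O9 its hydroxyl oxygen. At the transition state the reacting atoms form a ring of six atoms. For both reaction energies the reactant side's energy is taken off the product side's: a difference between the separate, relaxed molecules of the two sides; throughout this class one molecule becomes two; the level is B3LYP-D3(BJ)/def2-SVP in the gas phase, for geometries and harmonic frequencies too. A correction of -3.3 kcal/mol leads from this step's reaction energy of 20.7 kcal/mol in electronic energy to 17.4 kcal/mol with zero-point energy. Zero-point energy is what vibrations hold even at absolute zero; one molecule ends as two, so some vibrations have turned into free motion, and the product side holds less zero-point energy. Over 8,144 computed steps of every class in which one molecule becomes two (up to 24 non-hydrogen atoms), the middle one of the corrections is -3.8 kcal/mol; four in five stay between -5.0 kcal/mol and -2.4 kcal/mol; where no class is known, take 3.8 kcal/mol off the electronic reaction energy and keep a margin of 1.4 kcal/mol. Counting this class alone, 226 steps give a median correction of -3.0 kcal/mol, four in five between -3.5 kcal/mol and -2.4 kcal/mol; the step told here stands inside that range. For a further step of the class: take 3.0 kcal/mol off its electronic reaction energy to obtain the one with zero-point energy; margin 0.6 kcal/mol (how far that range reaches from its median); both margins are on the correction between the two kinds of energy, neither on the level's own error. Worked on this step, the rule by the count of molecules gives 16.9 kcal/mol; computed: 17.4 kcal/mol; 0.5 kcal/mol apart, inside the count's margin of 1.4 kcal/mol. The class's rule on this step: 20.7 kcal/mol less 3.0 kcal/mol gives 17.7 kcal/mol, 0.3 kcal/mol from the computed 17.4 kcal/mol, inside the class's margin of 0.6 kcal/mol; on this step the class's rule is the closer of the two.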